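Read from the structures, each end of the nitrile imine bears one hydrogen, and the alkene bears a methoxy group at one carbon and a methyl group at the other: `[CH:9]#[N+:3][NH-:1].CO/[CH:5]=[CH:2]\C>>CO[C@H:5]1[NH:1][N:3]=[CH:9][C@H:2]1C`. The step drawn here, read from left to right, is a 1,3-dipolar cycloaddition of a nitrile imine to an alkene.

In the nitrile imine, C9 bears its hydrogen and is triply bonded to N3, which carries the formal positive charge. N3 is singly bonded to N1, which bears its hydrogen and the formal negative charge. The two formal charges cancel, and the molecule is neutral overall. In the alkene, C5 bears one hydrogen and is joined to the oxygen of the methoxy group, while C2 bears one hydrogen and the methyl group. The double bond between C5 and C2 is drawn with the methoxy and methyl groups cis to each other.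

The labels pair the ends of the two molecules: the carbon end of the nitrile imine is paired with the methyl-bearing carbon, and the nitrogen end with the methoxy-bearing carbon. Two bonds form, C9-C2 and N1-C5, and each joins one molecule to the other. C2-C5 drops to a single bond, and C9-N3 drops to a double bond. As drawn, no bond breaks, and C9, N1, C5 and C2 each keep their one hydrogen. In the calculation, the reacting atoms form a ring of five atoms at the saddle point.

New in the product is a five-membered ring of two nitrogens and three carbons, free of formal charges; C5 and C2 are now stereocentres, bearing the methoxy and methyl groups.

In this class two molecules meet at the saddle point; level, geometries and harmonic frequencies: B3LYP-D3(BJ)/def2-SVP; ideal gases, 298.15 K, 1 atm each; barriers count from the separated molecules. Added here are the changes in zero-point energy and thermal enthalpy and the entropy term, which is minus the temperature times the change in entropy. In electronic energy 2.8 kcal/mol, in free energy 16.7 kcal/mol: this reaction's correction comes to +13.9 kcal/mol. The entropy term alone comes to +13.0 kcal/mol: at the saddle point two molecules move as one unit, and free motion has turned into vibration. 176 reactions of the class are counted: their median correction is +13.2 kcal/mol, and four of five run from +12.5 kcal/mol to +14.3 kcal/mol; here it lies inside that range. A margin of 1.1 kcal/mol around the electronic barrier plus 13.2 kcal/mol took in at least four in five of these reactions: keep it for a further reaction. Here: 2.8 kcal/mol plus 13.2 kcal/mol makes 16.0 kcal/mol, against 16.7 kcal/mol computed: 0.7 kcal/mol apart, inside the margin.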